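In the diene `Br[C:5]([CH:2]=[CH2:8])=[CH2:7]` the bromine sits on C5, an inner carbon of the four-carbon chain. C5 carries the methylene end C7 directly, and its neighbour C2 carries the second methylene end, C8. C7 therefore stands one bond from the bromine-bearing carbon and C8 stands two bonds from it. In the aldehyde `CC(C)CC[CH:1]=[O:9]` the carbonyl carbon C1 bears a hydrogen and a branched alkyl chain, and O9 is doubly bonded to C1.

Either methylene end of the diene can bond to either end of the carbonyl group, and this is the fork. On the para paths C8-C1 and C7-O9 form. On the meta paths C7-C1 and C8-O9 form. In all four paths C1-O9, C5-C7 and C2-C8 drop to single bonds and C2-C5 rises to a double bond. Each pairing comes in an endo and an exo form: the endo para path leads to `CC(C)CC[C@H]1CC=C(Br)CO1`, the endo meta path to `CC(C)CC[C@@H]1CC(Br)=CCO1`, the exo meta path to `CC(C)CC[C@H]1CC(Br)=CCO1` and the exo para path to `CC(C)CC[C@H]1CC=C(Br)CO1`. The meta products are drawn as mirror images, but the hand is arbitrary, as each path gives both enantiomers. In each transition state the reacting atoms form a ring of six atoms.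

From the structures alone, the forecaster reasoned that the bromine on C5 would set the pairing. It expected that C7 would be the terminus nucleophilic enough to meet the electrophilic carbon C1. The bromine lone pairs should then support the positive charge spread over C5, C2 and C8. In the para pairing the bromine should give no such help, and the oxygen would have to bond next to the bromine-bearing carbon. Both meta paths were therefore expected to lie below both para paths. The forecaster judged that a saturated chain on C1 would make endo against exo a smaller matter. It expected exo slightly below endo within each pair.

Unless something else is named, an energy here is an electronic energy at ωB97M-V/def2-TZVP on geometries from B3LYP-D3(BJ)/def2-SVP in the gas phase and a barrier is counted from the separated molecules. The blind forecast that the barriers would rise in the order the exo meta path, the endo meta path, the exo para path and the endo para path does not hold: in rising order of the barrier in electronic energy above the separated molecules at ωB97M-V/def2-TZVP//B3LYP-D3(BJ)/def2-SVP in the gas phase: the endo meta path, 25.3 kcal/mol; the exo meta path, 26.8 kcal/mol, and the endo para path, 27.0 kcal/mol, about the same; the exo para path, 28.8 kcal/mol.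

What do these four transition states look like? By bond order is meant the Wiberg bond order in the IAO basis, by charge the IAO charge, at B3LYP-D3(BJ)/def2-SVP. The transition state is central in all four paths. For the para pairing, C8-C1 has made 47% of its change in bond order at the transition state of the endo para path and C7-O9 has made 40% of its change in bond order. In the exo form of that pairing, C8-C1 has made 44% of its change in bond order at the transition state of the exo para path and C7-O9 has made 38% of its change in bond order. For the meta pairing, C7-C1 has made 47% of its change in bond order at the transition state of the endo meta path and C8-O9 has made 36% of its change in bond order. In the exo form of that pairing, C7-C1 has made 46% of its change in bond order at the transition state of the exo meta path and C8-O9 has made 36% of its change in bond order.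

Three reacting atoms can be set side by side in each path: the diene terminus bonding to C1, C1 itself and O9. The endo para saddle point carries -0.29 e on C8 at the transition state of the endo para path, 0.17 e on C1 and -0.44 e on O9. The exo para saddle point carries -0.29 e on C8 at the transition state of the exo para path, 0.17 e on C1 and -0.43 e on O9. The endo meta saddle point carries -0.30 e on C7 at the transition state of the endo meta path, 0.18 e on C1 and -0.45 e on O9. The exo meta saddle point carries -0.31 e on C7 at the transition state of the exo meta path, 0.17 e on C1 and -0.44 e on O9.

For the closed rings, in rising order of the reaction energy in electronic energy between the separate, relaxed molecules of the two sides at ωB97M-V/def2-TZVP//B3LYP-D3(BJ)/def2-SVP in the gas phase: the endo meta path, -28.6 kcal/mol, and the exo meta path, -28.6 kcal/mol, and the endo para path, -28.3 kcal/mol, and the exo para path, -28.3 kcal/mol, about the same.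

With the two meta paths set side by side, the endo meta path is favoured over the exo meta path, of the paths computed, and the barrier in electronic energy above the separated molecules at ωB97M-V/def2-TZVP//B3LYP-D3(BJ)/def2-SVP in the gas phase of the exo meta path lies 1.5 kcal/mol above that of the endo meta path. Between the two endo paths, the barrier in electronic energy above the separated molecules at ωB97M-V/def2-TZVP//B3LYP-D3(BJ)/def2-SVP in the gas phase of the endo meta path lies 1.7 kcal/mol below that of the endo para path. Over all four paths the calculation finds a range of 3.5 kcal/mol between the lowest and the highest value of the barrier in electronic energy above the separated molecules at ωB97M-V/def2-TZVP//B3LYP-D3(BJ)/def2-SVP in the gas phase in the series.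

A second set of barriers belongs to the same saddle points. It holds a barrier of 20.9 kcal/mol in electronic energy above the separated molecules at B3LYP-D3(BJ)/def2-SVP in the gas phase on the endo para path. Beside it stands a barrier of 20.1 kcal/mol in electronic energy above the separated molecules at B3LYP-D3(BJ)/def2-SVP in the gas phase on the endo meta path. The exo forms have a barrier of 21.8 kcal/mol in electronic energy above the separated molecules at B3LYP-D3(BJ)/def2-SVP in the gas phase on the exo meta path and a barrier of 23.9 kcal/mol in electronic energy above the separated molecules at B3LYP-D3(BJ)/def2-SVP in the gas phase on the exo para path.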